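`CC(C)/[CH:6]=[S+:1]/[O-:5].CC[C:8](C)=[CH2:2]>>CC[C@@:8]1(C)[C@H:6](C(C)C)[S:1][O:5][CH2:2]1`

`CC(C)/[CH:6]=[S+:1]/[O-:5].COC[C:8](C)=[CH2:2]>>COC[C@:8]1(C)[C@@H:6](C(C)C)[S:1][O:5][CH2:2]1`

One class holds both reactions shown: taken from left to right as drawn, either one is a 1,3-dipolar cycloaddition of a sulfine (a thiocarbonyl oxide) to an alkene.

The ethyl member and the methoxymethyl member differ in one group, the one on C8: it is ethyl in the ethyl member and methoxymethyl in the methoxymethyl member. On the left-hand side of each reaction stand two molecules: the sulfine, with an isopropyl group and a hydrogen on C6 and with O5 on S1, and an alkene whose C2 is a methylene end and whose C8 carries a methyl group and the varied group. On the right-hand side stands one molecule, a five-membered ring running C8, C6, S1, O5, C2 and back to C8. Two bonds are new on that side, in both reactions: C6-C8 forms and O5-C2 forms. C6-S1 drops to a single bond, C8-C2 drops to a single bond, and the formal charges on S1 and O5 are gone. The varied group sits directly on C8 on both sides, on an atom whose bonds change. It is attached through a methylene carbon in each member; in the methoxymethyl member that carbon bears an oxygen with a methyl group, in the ethyl member a methyl group alone.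

Lower means further towards the negative; at 1.0 kcal/mol or less apart, two reaction energies are too close to call; for both members the reaction energy is taken between the separate, relaxed molecules of the two sides, right-hand side less left-hand side; the structures of reactants and products were optimised once, in the gas phase, and both media use them; the four reaction energies are electronic energies, computed at B3LYP-D3(BJ)/def2-SVP. In the gas phase the reaction energy of the ethyl member is -39.7 kcal/mol and that of the methoxymethyl member -43.0 kcal/mol; the methoxymethyl member's reaction energy is the lower of the two, by 3.3 kcal/mol. For the reaction energy in a conductor-like polarizable continuum model of acetonitrile the calculation returns -37.0 kcal/mol for the ethyl member and -39.3 kcal/mol for the methoxymethyl member, so that the methoxymethyl member lies 2.3 kcal/mol lower. The methoxymethyl member's reaction energy less the ethyl member's equals the energy of an exchange on paper, in which the methoxymethyl member's reaction runs forwards and the ethyl member's backwards. The step from the gas phase to the conductor-like model of acetonitrile changes the reaction energy of the ethyl member by +2.7 kcal/mol and that of the methoxymethyl member by +3.7 kcal/mol: the difference goes from -3.3 kcal/mol to -2.3 kcal/mol, a change of 1.0 kcal/mol. In this class, where 480 pairs of 376 reactions are counted, the median sizes are 3.4 kcal/mol for the shift of a reaction energy and 0.6 kcal/mol for the change of a difference; in eight pairs out of ten the change stays at 1.1 kcal/mol or less; 374 pairs can be ranked in the gas phase, and in the conductor-like model of acetonitrile the ranking is unchanged in 338, reversed in none and lost, as too close, in 36; this pair is part of that count. In the case of one more pair from this class, carry the difference in the gas phase over unchanged; eight times out of ten the difference in the conductor-like model of acetonitrile lies within 1.1 kcal/mol of that; the ranking is kept in 338 of 374 ranked pairs; one reaction energy alone shifts by 3.4 kcal/mol in the median, at least double the 0.6 kcal/mol of a difference; the counts compare one setting with the other and give no verdict on the continuum model. Held against that rule, this pair's difference changes by 1.0 kcal/mol, within the rule's 1.1 kcal/mol; and the methoxymethyl member keeps the lower reaction energy from the gas phase to the conductor-like model of acetonitrile.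

How often such an estimate holds was counted on some computed cases of the class; for further cases it may hold less often.

Oxidised sulfur needs a larger basis than def2-SVP. The gas-phase reaction energies are better taken from ωB97M-V/def2-TZVP, which on the same geometries gives -31.5 kcal/mol for the ethyl member and -33.7 kcal/mol for the methoxymethyl member.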